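Which groups sit on or next to the reacting atoms in `CCC(=O)[C:1]1=[CH:5][CH2:6][S:7](=O)(=O)[C@H:2]1C>>CCC(=O)/[C:1]([CH:5]=[CH2:6])=[CH:2]/C.O=[S:7]=O`?

The reactant `CCC(=O)[C:1]1=[CH:5][CH2:6][S:7](=O)(=O)[C@H:2]1C` has a five-membered ring built from C1, C5, C6, S7 and C2. S7 carries two oxo oxygens and is bonded to both C6 and C2. C6 is a methylene carbon. C2 is a stereocentre that bears a methyl group and one hydrogen. C1, the ring neighbour of C2, carries a propanoyl group through its carbonyl carbon, and C1 is joined by a double bond to C5, which bears one hydrogen.

The step drawn here, read from left to right, is a cheletropic loss of sulfur dioxide from a 3-sulfolene to a diene.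

Which bonds change? C6-S7 breaks and C2-S7 breaks, and S7 departs with its two oxygens as `O=S=O`. C5-C1 drops to a single bond. C6-C5 rises to a double bond, and C1-C2 rises to a double bond.

What is new in the product? The ring is gone from the open-chain diene `[CH2:6]=[CH:5]/[C:1](=[CH:2]\C)C(=O)CC`. C1 now bears a vinyl group made of C5 and C6 and a double bond to C2, and C6 is now a terminal methylene end.

Measured from the reactant at its lowest located minimum, the two barriers share one level, B3LYP-D3(BJ)/def2-SVP in the gas phase, which also gave geometries and harmonic frequencies; in this class one molecule passes through the saddle point. At absolute zero the vibrations still hold energy, the zero-point energy; its change up to the saddle point corrects the electronic barrier. A correction of -2.0 kcal/mol leads from this step's barrier of 23.2 kcal/mol in electronic energy to 21.2 kcal/mol with zero-point energy. Among 488 steps of this class the correction runs from -2.2 kcal/mol to -1.7 kcal/mol in four cases of five, with -2.0 kcal/mol as its median; the step told here lies inside that range. With 2.0 kcal/mol taken off, the electronic barrier met the barrier with zero-point energy within 0.3 kcal/mol in at least four of five counted steps; the same serves for a further step of the class. Here: 23.2 kcal/mol less 2.0 kcal/mol leaves 21.2 kcal/mol, against 21.2 kcal/mol computed: 0.0 kcal/mol apart, inside the margin.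

How often such an estimate holds was counted on some computed cases of the class; for further cases it may hold less often.

B3LYP-D3(BJ)/def2-SVP puts this step's electronic barrier too low: on the same geometries ωB97M-V/def2-TZVP gives 37.8 kcal/mol.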